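`C[N:5](C)C.C[CH:7](C)[Cl:9]`

Look at the two reacting atoms as drawn. N5 carries three methyl groups. C7 carries two methyl groups, one hydrogen and the chlorine atom Cl9. This is the step in front of you: `C[N:5](C)C.C[CH:7](C)[Cl:9]>>C[N+:5](C)(C)[CH:7](C)C.[Cl-:9]`. The step drawn here, read from left to right, is a Menshutkin reaction (an amine with an alkyl halide). Now read the labels: N5-C7 forms and C7-Cl9 breaks. On the right, N5 bears a formal positive charge and Cl9 stands alone as an anion.

How high is the barrier of this step? And which barrier do you mean, when one saddle point can be quoted as several numbers? Let us settle the convention. Barriers are counted from the complex of the two partners; unless something else is named they are given in electronic energy, in a conductor-like polarizable continuum model of acetonitrile, at ωB97M-V/def2-TZVP//B3LYP-D3(BJ)/ma-def2-SVP (with p functions on hydrogen); the geometries were optimised in that medium too. With that convention, the calculation finds a 19.1 kcal/mol barrier in electronic energy above the complex of the two partners at ωB97M-V/def2-TZVP//B3LYP-D3(BJ)/ma-def2-SVP (with p functions on hydrogen) in a conductor-like polarizable continuum model of acetonitrile.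

What happens when you go from the bare electronic energy to the next kind of energy? Zero-point energy comes first, and the step shows a 19.2 kcal/mol barrier in electronic energy with zero-point energy above the complex of the two partners at ωB97M-V/def2-TZVP//B3LYP-D3(BJ)/ma-def2-SVP (with p functions on hydrogen) in a conductor-like polarizable continuum model of acetonitrile. The enthalpy of activation is the difference in enthalpy between the saddle point and the starting complex, the heat taken up in climbing there at constant pressure. And the enthalpy itself? Here the step has an 18.7 kcal/mol barrier in enthalpy above the complex of the two partners at ωB97M-V/def2-TZVP//B3LYP-D3(BJ)/ma-def2-SVP (with p functions on hydrogen) in a conductor-like polarizable continuum model of acetonitrile. Free energy is next, and you meet a 21.5 kcal/mol barrier in free energy (harmonic, 1 atm) above the complex of the two partners at ωB97M-V/def2-TZVP//B3LYP-D3(BJ)/ma-def2-SVP (with p functions on hydrogen) in a conductor-like polarizable continuum model of acetonitrile. What about the low modes? Their treatment brings you to a 20.0 kcal/mol barrier in free energy (low modes after Grimme, 1 atm) above the complex of the two partners at ωB97M-V/def2-TZVP//B3LYP-D3(BJ)/ma-def2-SVP (with p functions on hydrogen) in a conductor-like polarizable continuum model of acetonitrile. And the standard state? Take the other one, and the step carries a 21.5 kcal/mol barrier in free energy (harmonic, 1 M) above the complex of the two partners at ωB97M-V/def2-TZVP//B3LYP-D3(BJ)/ma-def2-SVP (with p functions on hydrogen) in a conductor-like polarizable continuum model of acetonitrile. The treatment of the low modes there gives a 20.0 kcal/mol barrier in free energy (low modes after Grimme, 1 M) above the complex of the two partners at ωB97M-V/def2-TZVP//B3LYP-D3(BJ)/ma-def2-SVP (with p functions on hydrogen) in a conductor-like polarizable continuum model of acetonitrile.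

That covers the kinds of energy. Now keep the geometries exactly where they are and change the level of theory. What does each functional give for the same saddle point? With the saddle point and the minima on both sides kept as optimised at B3LYP-D3(BJ)/ma-def2-SVP (with p functions on hydrogen), the barrier in electronic energy above the complex of the two partners in a conductor-like polarizable continuum model of acetonitrile comes to 11.2 kcal/mol at B3LYP-D3(BJ)/ma-def2-SVP (with p functions on hydrogen), 14.1 kcal/mol at B3LYP-D3(BJ)/def2-TZVP, 18.1 kcal/mol at PBE0-D3(BJ)/def2-TZVP, 19.0 kcal/mol at ωB97X-D/def2-TZVP and 19.1 kcal/mol at ωB97M-V/def2-TZVP.

Next, the medium. What does a continuum do to this barrier? For the first of three media, going from the gas phase to a conductor-like polarizable continuum model of dichloromethane at B3LYP-D3(BJ)/ma-def2-SVP (with p functions on hydrogen), both on the geometries optimised in a conductor-like polarizable continuum model of acetonitrile, in electronic energy, lowers the barrier, counted from the complex of the two partners, by 10.3 kcal/mol. For the second, going from the gas phase to a conductor-like polarizable continuum model of acetonitrile at B3LYP-D3(BJ)/ma-def2-SVP (with p functions on hydrogen), both on the geometries optimised in a conductor-like polarizable continuum model of acetonitrile, in electronic energy, lowers the barrier, counted from the complex of the two partners, by 11.6 kcal/mol. For the third, going from the gas phase to a conductor-like polarizable continuum model of water at B3LYP-D3(BJ)/ma-def2-SVP (with p functions on hydrogen), both on the geometries optimised in a conductor-like polarizable continuum model of acetonitrile, in electronic energy, lowers the barrier, counted from the complex of the two partners, by 11.9 kcal/mol.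

Where does the step lead? The path shows a reaction energy of -24.8 kcal/mol in electronic energy between the minima at the two ends of the path at B3LYP-D3(BJ)/ma-def2-SVP (with p functions on hydrogen) in a conductor-like polarizable continuum model of acetonitrile. The step has a reaction energy of -20.2 kcal/mol in electronic energy between the minima at the two ends of the path at ωB97M-V/def2-TZVP//B3LYP-D3(BJ)/ma-def2-SVP (with p functions on hydrogen) in a conductor-like polarizable continuum model of acetonitrile.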